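Bonds to make and break in `CS[C:9](=[S:8])[O:5][C@@H:2](C)[CH2:7]C#N>>CS[C:9]([SH:8])=[O:5].C/[CH:2]=[CH:7]\C#N`: H7-S8 forms, while H7-C7 and C2-O5 break.

As drawn, from left to right, this step is a Chugaev elimination.

Left side, one molecule: `CS[C:9](=[S:8])[O:5][C@@H:2](C)[CH2:7]C#N`, a xanthate ester. The thiocarbonyl sulfur S8 is double-bonded to C9, and O5 links C9 to the secondary carbon C2. C7 is the methylene carbon next to C2, and H7 is one of its two hydrogens. Right side, two molecules. `CS[C:9](=[O:5])[SH:8]` is the thiol product: S8 carries the former H7 here, and O5 is its carbonyl oxygen. O5-C9 rises to a double bond, and C9-S8 drops to a single bond. `C/[CH:2]=[CH:7]\C#N` is the alkene product, with C7-C2 risen to a double bond and the methyl and cyano groups drawn cis across it. The methyl group sits on C2, the drawn stereocentre of the reactant, and that stereocentre is gone in the alkene. The cyano group sits on C7, and a methylthio group sits on C9. At the transition state the reacting atoms form a ring of six atoms: H7, S8, C9, O5, C2 and C7.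

The class is one in which one molecule becomes two; both reaction energies are taken between the separate, relaxed molecules of the two sides, the reactant side's energy being taken off the product side's; everything here is at B3LYP-D3(BJ)/def2-SVP in the gas phase, the geometries and harmonic frequencies too; free energies are for ideal gases at 298.15 K, each species at 1 atm. The electronic reaction energy of this step, 12.9 kcal/mol, becomes -5.1 kcal/mol in free energy: the correction amounts to -18.0 kcal/mol. By itself the entropy term is -13.9 kcal/mol: each of the two products has translation and rotation of its own, where the one reactant had a single share; zero-point energy and thermal enthalpy make up the other -4.1 kcal/mol of the correction. Over 8,144 computed steps of every class in which one molecule becomes two (up to 24 non-hydrogen atoms), the median correction is -15.1 kcal/mol, four in five from -17.1 kcal/mol to -13.3 kcal/mol; without a class to go by, the estimate is the electronic reaction energy less 15.1 kcal/mol, give or take 2.0 kcal/mol. That margin comes from the steps counted, most of which lose a small molecule, and does not hold for every class: many steps that split a molecule take off about 18 kcal/mol. Set apart as this class, 152 counted steps show a median correction of -18.1 kcal/mol, with -19.3 kcal/mol to -17.2 kcal/mol for four in five; the step told here stands inside that range. On a further step of the class the estimate of the reaction energy in free energy is its electronic reaction energy less 18.1 kcal/mol, give or take 1.2 kcal/mol, that range's farthest reach from its median; what the margin covers is the correction's spread, not the error of a reaction energy. For this step the count of molecules alone leads to -2.2 kcal/mol, the calculation to -5.1 kcal/mol: a gap of 2.9 kcal/mol, outside the count's margin of 2.0 kcal/mol. By the class's rule the estimate is 12.9 kcal/mol less 18.1 kcal/mol, or -5.2 kcal/mol: a gap of 0.1 kcal/mol to the computed -5.1 kcal/mol, inside that rule's margin of 1.2 kcal/mol; here the class's rule comes nearer.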